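`COC(=O)C[N+:5](=[CH2:7])[O-:6].CC[C:4](C)=[CH2:3]`

Two bonds have to be made, C7-C3 and O6-C4, in this reaction: `COC(=O)C[N+:5](=[CH2:7])[O-:6].CC[C:4](C)=[CH2:3]>>CC[C@@:4]1(C)[O:6][N:5](CC(=O)OC)[CH2:7][CH2:3]1`. On the breaking side, C7-N5 drops to a single bond and C3-C4 drops to a single bond.

As drawn, from left to right, this step is a 1,3-dipolar cycloaddition of a nitrone to an alkene.

Reading the drawing as a synthetic chemist, I see C7 as the methylene end of the nitrone, joined to N5. N5 also carries O6 and the side chain with the methyl ester. On the alkene, C3 is the methylene end, and C4 carries a methyl and an ethyl group. In the product, O6, N5, C7, C3 and C4 make up a ring of five atoms.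

The saddle point and the minima on both sides were optimised at B3LYP-D3(BJ)/def2-SVP. At the saddle point the reacting atoms form a ring of five atoms, and the approach is endo, with methyl as the reference group. Every other level here is a single point on those geometries.

When I read a barrier in a paper, my opening question is which level it belongs to. So how high is the climb to this saddle point? And how far does that number differ from level to level?

Energies are given in electronic energy at B3LYP-D3(BJ)/def2-SVP in the gas phase and a barrier is counted from the separated molecules, unless something else is named. The climb comes out as a 5.5 kcal/mol barrier at B3LYP-D3(BJ)/def2-SVP in the gas phase, in electronic energy, above the separated molecules. For the whole step, the calculation has a -36.1 kcal/mol reaction energy at B3LYP-D3(BJ)/def2-SVP in the gas phase, in electronic energy, between the separate, relaxed molecules of the two sides.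

Now leave the dispersion term out. The step shows a 13.2 kcal/mol barrier at B3LYP/def2-SVP//B3LYP-D3(BJ)/def2-SVP in the gas phase, in electronic energy, above the separated molecules. Beside it stands a -29.3 kcal/mol reaction energy at B3LYP/def2-SVP//B3LYP-D3(BJ)/def2-SVP in the gas phase, in electronic energy, between the separate, relaxed molecules of the two sides. At B3LYP-D3(BJ)/def2-SVP, in electronic energy, the D3(BJ) dispersion term lowers the barrier, counted from the separated molecules, by 7.7 kcal/mol.

What about another functional on the same basis set? The step shows a 4.8 kcal/mol barrier at PBE0-D3(BJ)/def2-SVP//B3LYP-D3(BJ)/def2-SVP in the gas phase, in electronic energy, above the separated molecules. Beside it stands a -43.1 kcal/mol reaction energy at PBE0-D3(BJ)/def2-SVP//B3LYP-D3(BJ)/def2-SVP in the gas phase, in electronic energy, between the separate, relaxed molecules of the two sides. In electronic energy in the gas phase, the change from B3LYP-D3(BJ)/def2-SVP to PBE0-D3(BJ)/def2-SVP//B3LYP-D3(BJ)/def2-SVP moves the barrier, counted from the separated molecules, by 0.7 kcal/mol: the two values count as about the same.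

The same basis set serves once again for the next functional. Here the calculation arrives at an 8.2 kcal/mol barrier at ωB97X-D/def2-SVP//B3LYP-D3(BJ)/def2-SVP in the gas phase, in electronic energy, above the separated molecules. The full step comes with a -42.6 kcal/mol reaction energy at ωB97X-D/def2-SVP//B3LYP-D3(BJ)/def2-SVP in the gas phase, in electronic energy, between the separate, relaxed molecules of the two sides. In electronic energy in the gas phase, the change from B3LYP-D3(BJ)/def2-SVP to ωB97X-D/def2-SVP//B3LYP-D3(BJ)/def2-SVP raises the barrier, counted from the separated molecules, by 2.7 kcal/mol.

Now keep that functional and change the basis set. The climb now reads as a 10.9 kcal/mol barrier at ωB97X-D/6-311+G(d,p)//B3LYP-D3(BJ)/def2-SVP in the gas phase, in electronic energy, above the separated molecules. Next to it comes a -37.8 kcal/mol reaction energy at ωB97X-D/6-311+G(d,p)//B3LYP-D3(BJ)/def2-SVP in the gas phase, in electronic energy, between the separate, relaxed molecules of the two sides. In electronic energy in the gas phase, the change from B3LYP-D3(BJ)/def2-SVP to ωB97X-D/6-311+G(d,p)//B3LYP-D3(BJ)/def2-SVP raises the barrier, counted from the separated molecules, by 5.4 kcal/mol.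

One level remains, and it differs in both functional and basis set. For the climb there is a 12.2 kcal/mol barrier at M06-2X/def2-TZVP//B3LYP-D3(BJ)/def2-SVP in the gas phase, in electronic energy, above the separated molecules. The step as a whole carries a -37.7 kcal/mol reaction energy at M06-2X/def2-TZVP//B3LYP-D3(BJ)/def2-SVP in the gas phase, in electronic energy, between the separate, relaxed molecules of the two sides. In electronic energy in the gas phase, the change from B3LYP-D3(BJ)/def2-SVP to M06-2X/def2-TZVP//B3LYP-D3(BJ)/def2-SVP raises the barrier, counted from the separated molecules, by 6.7 kcal/mol.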